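A: On seeing `c12c([c:9](=[O:6])[nH:5][nH]c1=O)n([C@@H]1O[C@@H]([C@@H](O)[C@H]1OC)CO)cn2.C[OH:8]>>O1[C@@H]([C@H]([C@H]([C@@H]1n1c2[c:9]([n:5][nH]c(c2nc1)=O)[OH:6])OC)O)CO.C[OH:8]`, the forecaster pictured a relay. It thought that methanol would bridge N5 and O6.

B: What is the step, as drawn?

A: What happens here is a proton shift from a nitrogen to the oxygen of the carbonyl group beside it, with methanol carrying the proton. The forecaster had the structures, the bonds that change, the method and what was asked, but no number.

B: How would the bridge work?

A: The forecaster reasoned that O8 would take H5 from N5 while giving H8 to O6. It expected both protons to move in one concerted step.

B: And with methanol absent?

A: The forecaster judged that the unassisted shift would be very costly. It thought that the relay would ease that cost.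

B: Would the ring itself help?

A: The forecaster argued that lone-pair repulsion between the two neighbouring nitrogen atoms should make N5-H5 relatively acidic. It reasoned that losing H5 would relieve that repulsion.

B: What would have to be paid?

A: The forecaster expected the contacts that hold methanol to the substrate to be distorted at a price. It concluded that the barrier should lie below that of simple amides with one relay molecule.

B: And the two protons at the saddle point?

A: The forecaster expected both protons to sit near the middle of their donor-acceptor pairs. It thought that O6 would be a strong acceptor and that H8 would be somewhat further toward it. It expected N5 to keep a partial hold on H5, which would leave H5-O8 stretched.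

B: Then to the calculation. How high is the climb?

A: Behind both energies and geometries stands a neural network potential, OrbMol v2. The potential approximates ωB97M-V with def2-TZVPD. A small network taught on similar steps at the potential's target DFT level corrected each electronic energy. Barriers are counted from the complex of both partners, as gas-phase electronic energy. For this step the computation gives a barrier that comes to 13.4 kcal/mol. The blind guess of 13.0 kcal/mol for the barrier ended up 0.4 kcal/mol too low. The barrier counts from a single arrangement and conformer of the partners, and a lower one is not ruled out.

B: How do the two sides compare in energy?

A: This step carries a -1.1 kcal/mol reaction energy between the two end minima, with the products together as one complex.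

B: Turn to the bonds that break. What of N5-H5?

A: The calculation yields N5-H5 of length 1.02 Å at the path's reactant end, against N5-H5 measuring 1.33 Å in the transition structure.

B: And H8-O8, in the methanol?

A: There the structures give an H8-O8 distance of 0.97 Å at the path's start, against H8-O8 measuring 1.15 Å in the transition state.

B: Bond orders next?

A: GFN2-xTB provided the Wiberg bond orders. The two breaking bonds carry an N5-H5 bond order of 0.36 at the saddle and an H8-O8 bond order of 0.51. The two forming bonds show an O6-H8 bond order of 0.33 and an H5-O8 bond order of 0.51. Between the heavy atoms, the structure shows an N5-C9 bond order of 1.42 and a C9-O6 bond order of 1.31.

B: That leaves the lengths of the two forming bonds. O6-H8?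

A: Here the calculation places O6-H8 measuring 0.99 Å at the path's product end, against O6-H8 measuring 1.30 Å in the transition state. The guess of 1.17 Å for O6-H8 came out 0.13 Å too short.

B: And H5-O8?

A: The optimised structure has H5-O8 at 0.97 Å at the product end, against H5-O8 measuring 1.18 Å in the transition state. The guess of 1.24 Å for H5-O8 was 0.06 Å too long. The electronic energies contain no zero-point energy, while a hydrogen moves in this step.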